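Two bonds have to be made in `O=[C:8]=[C:6](Cl)Cl.CC(C)C(C)(C)[C:3]#[CH:4]>>CC(C)C(C)(C)[C:3]1=[CH:4][C:6](Cl)(Cl)[C:8]1=O`: C6-C4 and C8-C3. As drawn, neither molecule loses a bond outright. C6-C8 drops to a single bond, and C3-C4 drops to a double bond.

C8 is the central carbon of the ketene, bonded to the oxygen, and C6 is its other carbon, which carries both chlorine atoms. C3 is the inner carbon of the alkyne and bears the branched alkyl group, while C4 is the terminal carbon with its hydrogen. The product holds a four-membered ring with the carbonyl group inside it. As drawn, from left to right, this step is a [2+2] cycloaddition of a ketene with an alkyne to a cyclobutenone.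

What is there to ask of the calculation? The saddle point of this step and the minima on both sides were optimised at B3LYP-D3(BJ)/def2-SVP, and each further level is a single point on those structures. Three questions are open. How high is the barrier at each level? What reaction energy does each level give? How far does each barrier stand from the value at the level of the geometry?

For the energies that come now, unless something else is named, barriers are counted from the separated molecules and given in electronic energy, in the gas phase, at B3LYP-D3(BJ)/def2-SVP. The step faces a barrier of 9.0 kcal/mol at B3LYP-D3(BJ)/def2-SVP in the gas phase, in electronic energy, above the separated molecules. With the dispersion term left out, the calculation gives a barrier of 18.6 kcal/mol at B3LYP/def2-SVP//B3LYP-D3(BJ)/def2-SVP in the gas phase, in electronic energy, above the separated molecules. A change of basis set brings a barrier of 7.9 kcal/mol at B3LYP-D3(BJ)/6-31G(d)//B3LYP-D3(BJ)/def2-SVP in the gas phase, in electronic energy, above the separated molecules. Staying with that basis set and turning to another functional, one meets a barrier of 13.5 kcal/mol at M06-2X/6-31G(d)//B3LYP-D3(BJ)/def2-SVP in the gas phase, in electronic energy, above the separated molecules. The remaining level carries a barrier of 9.5 kcal/mol at PBE0-D3(BJ)/def2-TZVP//B3LYP-D3(BJ)/def2-SVP in the gas phase, in electronic energy, above the separated molecules.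

That settles the barriers, and the two ends of the step are next. Between reactants and product stands a -59.5 kcal/mol reaction energy at B3LYP-D3(BJ)/def2-SVP in the gas phase, in electronic energy, between the separate, relaxed molecules of the two sides. With the dispersion term left out, the step has a -52.1 kcal/mol reaction energy at B3LYP/def2-SVP//B3LYP-D3(BJ)/def2-SVP in the gas phase, in electronic energy, between the separate, relaxed molecules of the two sides. The change of basis set brings a -61.7 kcal/mol reaction energy at B3LYP-D3(BJ)/6-31G(d)//B3LYP-D3(BJ)/def2-SVP in the gas phase, in electronic energy, between the separate, relaxed molecules of the two sides. The next functional on that basis set comes to a -60.8 kcal/mol reaction energy at M06-2X/6-31G(d)//B3LYP-D3(BJ)/def2-SVP in the gas phase, in electronic energy, between the separate, relaxed molecules of the two sides. The remaining level closes the series with a -61.7 kcal/mol reaction energy at PBE0-D3(BJ)/def2-TZVP//B3LYP-D3(BJ)/def2-SVP in the gas phase, in electronic energy, between the separate, relaxed molecules of the two sides.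

How far, then, does each barrier stand from the one at the level of the geometry? Take the dispersion term to begin with: at B3LYP-D3(BJ)/def2-SVP, in electronic energy, the D3(BJ) dispersion term lowers the barrier, counted from the separated molecules, by 9.6 kcal/mol. For the change of basis set, set against B3LYP-D3(BJ)/def2-SVP, B3LYP-D3(BJ)/6-31G(d)//B3LYP-D3(BJ)/def2-SVP lowers the barrier, counted from the separated molecules, by 1.1 kcal/mol; both barriers are in electronic energy in the gas phase. Turning to the next functional, set against B3LYP-D3(BJ)/def2-SVP, M06-2X/6-31G(d)//B3LYP-D3(BJ)/def2-SVP raises the barrier, counted from the separated molecules, by 4.5 kcal/mol; both barriers are in electronic energy in the gas phase. For the remaining level, set against B3LYP-D3(BJ)/def2-SVP, PBE0-D3(BJ)/def2-TZVP//B3LYP-D3(BJ)/def2-SVP moves the barrier, counted from the separated molecules, by 0.5 kcal/mol: the two values count as about the same; both barriers are in electronic energy in the gas phase.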